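`[CH2:6]=[O+:4][O-:7].N#CC(C#N)C[OH:2]`

Notes to self on one step, reading outward from the drawing. The left molecule is a chain of three heavy atoms: C6 is a methylene end with two hydrogens, doubly bonded to O4, which bears the formal plus charge, and O4 is singly bonded to O7, the terminal oxygen with the formal minus charge. The other molecule has O2 as a hydroxyl oxygen: it carries H2 and sits on a methylene carbon, and the next carbon along carries two cyano groups and one hydrogen. Both cyano groups stay as they are in the drawing. Here is the reaction with its labels: `[CH2:6]=[O+:4][O-:7].N#CC(C#N)C[OH:2]>>N#CC(C#N)C[O:2][CH2:6][O:4][OH:7]`. On the right the two molecules have become one chain, running O2, C6, O4, O7, H2, and both formal charges are gone. C6 keeps its two hydrogens and now has two oxygen neighbours, O2 and O4. H2 sits on O2 on the left and on O7 on the right. Counting bonds at each oxygen: O2 has two on both sides, with C6 in the place of H2; O7 goes from one to two; O4 goes from three to two. Reading off the drawing, two bonds form, C6-O2 and O7-H2, and one breaks, O2-H2. C6-O4 drops to a single bond.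

As drawn, from left to right, this step is an addition of the O-H bond of a single water or alcohol molecule across a carbonyl oxide, computed in the gas phase.

Conventions for these notes: what follows is electronic energy at B3LYP-D3(BJ)/def2-SVP in the gas phase, with each barrier counted from the complex of the two partners, wherever nothing else is named. Charges are IAO charges and bond orders are Wiberg bond orders in the IAO basis.

Now along the path. The atoms to watch are C6, O2, O7 and H2: the point at 2% of the stretch of the path in which the bonds change has an electronic energy at B3LYP-D3(BJ)/def2-SVP in the gas phase of 5.6 kcal/mol above the complex of the two partners, with 2.38 Å for C6-O2 (bond order 0.11), 1.59 Å for O7-H2 (0.18), 1.01 Å for O2-H2 (0.69).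

Where does the transition state lie? The transition state comes at 27% of the stretch of the path in which the bonds change.

How high is the barrier there? The calculation gives a barrier of 8.6 kcal/mol at B3LYP-D3(BJ)/def2-SVP in the gas phase, in electronic energy, above the complex of the two partners. Beside it stands a barrier of 8.0 kcal/mol at ωB97M-V/def2-TZVP//B3LYP-D3(BJ)/def2-SVP in the gas phase, in electronic energy, above the complex of the two partners.

How far have C6-O2, O7-H2 and O2-H2 come at that saddle point? The three forming and breaking bonds have made 28% of their change in bond order at the transition state, on average: by that measure (under 40% early, over 60% late) it is early; where it lies on the way, in per cent of the stretch, is another measure. And how do the three bonds stand against one another there? At the transition state, C6-O2, O7-H2 and O2-H2 are about equally far along.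

Do O7-H2 and O2-H2 change together or one after the other? Along the path O7-H2 and O2-H2 change together. Along the path the bonds change in one stage.

Back to H2 and C6: the point at 49% of the stretch of the path in which the bonds change has an electronic energy at B3LYP-D3(BJ)/def2-SVP in the gas phase of 1.5 kcal/mol below the complex of the two partners, with 1.93 Å for C6-O2 (bond order 0.58), 1.02 Å for O7-H2 (0.68), 1.53 Å for O2-H2 (0.19). From the point at 49% of that stretch the energy has 31.3 kcal/mol yet to fall to the minimum at the product end of the path. The step as a whole has a reaction energy of -32.8 kcal/mol at B3LYP-D3(BJ)/def2-SVP in the gas phase, in electronic energy, between the minima at the two ends of the path.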